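`CC[N+:1](=[CH2:2])[O-:9].[CH:3]#[CH:7]`

The two reactions differ in one place, the group on N1: ethyl in `C=[N+]([O-])CC`, (methoxycarbonyl)methyl in `C=[N+]([O-])CC(=O)OC`. Each molecule meets the same partner, `C#C`. Drawn with labels, the (methoxycarbonyl)methyl member runs `COC(=O)C[N+:1](=[CH2:2])[O-:9].[CH:3]#[CH:7]>>COC(=O)C[N:1]1[CH2:2][CH:3]=[CH:7][O:9]1`, and the ethyl member runs `CC[N+:1](=[CH2:2])[O-:9].[CH:3]#[CH:7]>>CC[N:1]1[CH2:2][CH:3]=[CH:7][O:9]1`.

Nothing can be claimed until it is clear where the change sits. Reading the labels, C2 takes a new bond to C3, and O9 takes a new bond to C7. Two bonds form, C2-C3 and O9-C7, and the ring that closes holds five atoms: N1, C2, C3, C7 and O9. C2-N1 drops to a single bond, and C3-C7 drops from a triple to a double bond. As drawn, N1 forms no new bond of its own and keeps its three neighbours: the varied group, C2 and O9. The varied group hangs on the atom that joins C2 and O9, and each of those two atoms takes a new bond.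

Does a change at that spot reach the barrier at all? If it does, in which direction, and by how much? And does it reach the bonds being made?

To answer any of this, an energy scale has to be fixed. Here the level is ωB97M-V/def2-TZVP//B3LYP-D3(BJ)/def2-SVP in the gas phase, energies are told in electronic energy and a barrier is measured from the separated molecules, save where something else is named. In the calculation, going from the ethyl member to the (methoxycarbonyl)methyl member lowers the barrier in electronic energy above the separated molecules at ωB97M-V/def2-TZVP//B3LYP-D3(BJ)/def2-SVP in the gas phase by 2.2 kcal/mol, from 13.5 kcal/mol to 11.3 kcal/mol.

A barrier is one number per member, and it does not yet tell what each transition state looks like. That needs its own inspection. Start with C2-C3, the new bond at the carbon end of the unit around N1, then take O9-C7 at the oxygen end. How long is each bond at the transition state, and what share of the change in bond order has been made? Do the two forming bonds move evenly in one member and unevenly in the other? The bond orders are of Wiberg's kind, in the IAO basis, at B3LYP-D3(BJ)/def2-SVP. Set side by side, the two members are about the same in the C2-C3 distance, the O9-C7 distance, the mean share of their change in bond order that the two forming bonds have made and the synchronicity, all at the transition state.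

Where on the path does the saddle point sit in each member? The transition state is early in both members.

Then there is the end of the step, where each product carries the varied group on N1 in the finished ring. For these rings, the calculation finds that the reaction energy in electronic energy between the separate, relaxed molecules of the two sides at ωB97M-V/def2-TZVP//B3LYP-D3(BJ)/def2-SVP in the gas phase for the ethyl member, -51.1 kcal/mol, is higher than that for the (methoxycarbonyl)methyl member, -53.5 kcal/mol.

One check remains: does the effect on the barrier depend on the energy method, or does it appear as well with the method that produced the geometries? Computed that way, the barrier in electronic energy above the separated molecules at B3LYP-D3(BJ)/def2-SVP in the gas phase for the (methoxycarbonyl)methyl member, 6.1 kcal/mol, is lower than that for the ethyl member, 8.6 kcal/mol.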